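The trifluoromethyl member is drawn as `FC(F)(F)[C:2]#[N+:6][S-:5].C[C:1](c1cccnc1)=[CH2:4]>>C[C@:1]1(c2cccnc2)[C:2](C(F)(F)F)=[N:6][S:5][CH2:4]1`, and the methyl member as `C[C:2]#[N+:6][S-:5].C[C:1](c1cccnc1)=[CH2:4]>>C[C:2]1=[N:6][S:5][CH2:4][C@@:1]1(C)c1cccnc1`. Read from left to right, both reactions drawn here are of one class: each is a 1,3-dipolar cycloaddition of a nitrile sulfide to an alkene.

Both reactions use the same alkene, `[CH2:4]=[C:1](C)c1cccnc1`. Its double bond joins C1 to the terminal methylene carbon C4, and C1 also carries a methyl group and a pyridine ring, attached through a ring carbon that is separated from the ring nitrogen by one carbon. The nitrile sulfide has the same reacting chain in both reactions: C2 is triply bonded to N6, and N6 is bonded to S5, with a formal positive charge on N6 and a formal negative charge on S5. Two bonds form in each reaction, C2-C1 and S5-C4, and no bond breaks. C1-C4 drops to a single bond. The link between C2 and N6, triple in the nitrile sulfide, is drawn double in the product. The one group that is changed sits on C2: a trifluoromethyl group in the trifluoromethyl member, a methyl group in the methyl member. C2 is a reacting atom, one end of the new C2-C1 bond. Each product is a neutral five-membered ring holding one sulfur and one nitrogen. Around that ring the atoms run C1, C2, N6, S5, C4; C1 keeps its methyl group and pyridine ring, and C2 keeps the group that differs.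

Electronic energy and the gas phase hold for every barrier here; either member's barrier starts from the separated molecules; the geometries come from B3LYP-D3(BJ)/def2-SVP for both levels; which barrier is the lower is said only for gaps over 1.0 kcal/mol. For the trifluoromethyl member the barrier at M06-2X/def2-TZVP is 7.7 kcal/mol, for the methyl member it is 10.1 kcal/mol, a gap of 2.4 kcal/mol with the trifluoromethyl member as the lower. The trifluoromethyl member comes to a barrier of 5.8 kcal/mol at ωB97M-V/def2-TZVP, the methyl member to one of 8.6 kcal/mol; the trifluoromethyl member's is the lower by 2.8 kcal/mol. From M06-2X/def2-TZVP to ωB97M-V/def2-TZVP the trifluoromethyl member's barrier moves by -1.9 kcal/mol and the methyl member's by -1.5 kcal/mol; with its sign, as the methyl member's barrier less the trifluoromethyl member's, the gap reads +2.4 kcal/mol and then +2.8 kcal/mol: a move of 0.4 kcal/mol. Among 1,039 counted pairs that 586 reactions of the class form, the sizes of the moves have these medians: 1.3 kcal/mol for a barrier, 0.3 kcal/mol for a gap; for eight of ten gaps the move is 0.5 kcal/mol or less; counted over the 696 pairs whose gap is called at M06-2X/def2-TZVP: the same order at ωB97M-V/def2-TZVP in 641, the other order in none, too close to call in 55; this pair is one of those counted. Should a further pair of this class come up, the gap at ωB97M-V/def2-TZVP is usually found within 0.5 kcal/mol of the gap at M06-2X/def2-TZVP; the barriers themselves move at least twice as far: 1.3 kcal/mol in the median against 0.3 kcal/mol; these numbers leave aside how near either level comes to the truth. The gap of this pair moves by 0.4 kcal/mol, which lies within the 0.5 kcal/mol of eight in ten; the pair's order holds: the trifluoromethyl member has the lower barrier at M06-2X/def2-TZVP and at ωB97M-V/def2-TZVP.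

How often such an estimate holds was counted on some computed cases of the class; for further cases it may hold less often.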